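What can be read off the drawing before any number is asked for? The reactant `C[CH:3](C)[O:2][CH:5](NN)[OH:6]` has one carbon, C5, that bears four different things: a hydrogen, a hydrazino group, the hydroxyl oxygen O6 and the ether oxygen O2. O2 in turn holds C3, a carbon with two methyl groups and one hydrogen. The products are `C[CH:3](C)[OH:6]` and `NN[CH:5]=[O:2]`.

Which bonds have to change? Setting the two sides next to each other, C3-O2 breaks and O6-C5 breaks, while C3-O6 forms. The bond C5-O2, single in the reactant, rises to a double bond in the product. The hydrogen on O6 stays where it is, so what changes hands is the whole isopropyl group. The reacting atoms C3, O2, C5 and O6 form a ring of four atoms at the saddle point.

What would one make of this from the structures alone? The forecaster reasoned that a secondary alkyl carbon should be weakly bound to both oxygens at once. It reasoned that the two methyl groups would stabilise positive character developing on that carbon, so the cleavage on the alkyl side should be the more advanced of the two. The hydrazino nitrogen was thought to help expel the hydroxyl oxygen from the central carbon, but that bond was expected to be stretched to a lesser degree. The forecaster argued that a four-centre alkyl shift without outside help would carry a heavy cost in charge separation, and that the nitrogen's donation would offset only part of it.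

How long are the three bonds at the saddle point? The calculation gives 2.29 Å for C3-O6 and 2.45 Å for C3-O2 and 1.53 Å for O6-C5 at the transition state. On the alkyl side: the forecast of 2.05 Å for C3-O2 is 0.40 Å shorter than the calculated value. On the side of the central carbon: the forecast of 1.75 Å for O6-C5 is 0.22 Å longer than the calculated value.

A length alone does not say how much bonding is left, and for that a definition is needed: by bond order is meant the Wiberg bond order in the IAO basis, by charge the IAO charge, at B3LYP-D3(BJ)/def2-SVP on the data set's geometries. The calculation then gives a bond order of 0.29 for C3-O2 at the transition state and a bond order of 0.74 for O6-C5. What share of its change has each bond made? Among the two that break, C3-O2 has made 69% of its change in bond order, and O6-C5 has made 23% of its change in bond order. For the new bond, C3-O6 has made 26% of its change in bond order. On the two breaking bonds: the blind forecast that C3-O2 would be further along than O6-C5 at the transition state holds: at the transition state, O6-C5 is less advanced than C3-O2. Does C3 carry positive charge there? The calculation gives a charge of 0.15 e on C3 at the transition state, between a charge of -0.64 e on O2 and a charge of -0.54 e on O6. Which side does the saddle point look like overall? Here the three forming and breaking bonds have made 39% of their change in bond order on average, and the transition state is early.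

Only now the energies, and the convention has to be fixed: barriers are counted from the reactant as the data set optimised it on its own; unless something else is named they are given in electronic energy, in the gas phase, at B3LYP-D3/TZVP. The saddle point and the energies, at B3LYP-D3/TZVP, come from the RGD1 data set, which assigned the saddle point to this reaction with a trained classifier and reports no path followed from it at a DFT level; ours, on the data set's geometries, are the bond orders and charges, at B3LYP-D3(BJ)/def2-SVP. How high is the climb? The calculation gives a barrier of 64.9 kcal/mol in electronic energy at B3LYP-D3/TZVP in the gas phase (above the reactant as the data set optimised it on its own). On this height: the blind forecast of 47.0 kcal/mol for the barrier in electronic energy at B3LYP-D3/TZVP in the gas phase (above the reactant as the data set optimised it on its own) lies 17.9 kcal/mol under the calculated value. How do the two sides compare? The calculation gives a reaction energy of -4.9 kcal/mol in electronic energy at B3LYP-D3/TZVP in the gas phase (between the molecules of the two sides, each as the data set optimised it on its own). For the way back it gives a reverse barrier in electronic energy at B3LYP-D3/TZVP in the gas phase (above the separate products, each as the data set optimised it on its own) that comes to 69.8 kcal/mol.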